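Which bonds have to be made and which lost in `CCC[N-:5]/[N+:6](C)=[N:1]/C.FC(F)(F)[C:9]#[CH:4]>>CCC[N:5]1[N:6](C)[N:1](C)[CH:4]=[C:9]1C(F)(F)F`? Two bonds form, N1-C4 and N5-C9. Every pair of atoms bonded on the left stays bonded on the right. N1-N6, drawn double on the left, drops to a single bond. C4-C9 is a triple bond in `[CH:4]#[C:9]C(F)(F)F` and a double bond in the product. C4 carries the hydrogen and C9 the trifluoromethyl group. N5 carries the propyl chain and the formal negative charge, N6 a methyl group and the formal positive charge, and N1 a methyl group. The new ring in `CCC[N:5]1[C:9](C(F)(F)F)=[CH:4][N:1](C)[N:6]1C` has five atoms: N5, N6, N1, C4 and C9. The step drawn here, read from left to right, is a 1,3-dipolar cycloaddition of an azimine to an alkyne.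

What has to be known before a barrier for this step means anything? For a start, the level at which the energy was taken. The saddle point and the minima on both sides were optimised at B3LYP-D3(BJ)/def2-SVP in gas phase, and each other level here is a single point on those geometries. How far does the barrier differ when the energy alone is taken at another level? And what becomes of the reaction energy? What follows is electronic energy at B3LYP-D3(BJ)/def2-SVP in the gas phase wherever nothing else is named, with each barrier counted from the separated molecules.

Begin with the two levels that keep the basis set of the geometry's level and put another functional in its place. In electronic energy in the gas phase, the change from B3LYP-D3(BJ)/def2-SVP to B3LYP/def2-SVP//B3LYP-D3(BJ)/def2-SVP raises the barrier, counted from the separated molecules, by 8.4 kcal/mol. The second functional on this basis set is a separate question. In electronic energy in the gas phase, the change from B3LYP-D3(BJ)/def2-SVP to ωB97X-D/def2-SVP//B3LYP-D3(BJ)/def2-SVP raises the barrier, counted from the separated molecules, by 2.6 kcal/mol. Now the basis set changes, and the functional of the geometry's level stays. In electronic energy in the gas phase, the change from B3LYP-D3(BJ)/def2-SVP to B3LYP-D3(BJ)/def2-TZVP//B3LYP-D3(BJ)/def2-SVP raises the barrier, counted from the separated molecules, by 4.4 kcal/mol. The remaining level changes both functional and basis set. In electronic energy in the gas phase, the change from B3LYP-D3(BJ)/def2-SVP to M06-2X/def2-TZVP//B3LYP-D3(BJ)/def2-SVP raises the barrier, counted from the separated molecules, by 5.0 kcal/mol.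

Those are differences, and a sceptic asks next for the barriers themselves, level by level in the same order. The starting point is a 7.3 kcal/mol barrier in electronic energy above the separated molecules at B3LYP-D3(BJ)/def2-SVP in the gas phase. Next stands a 15.7 kcal/mol barrier in electronic energy above the separated molecules at B3LYP/def2-SVP//B3LYP-D3(BJ)/def2-SVP in the gas phase. Then comes a 9.9 kcal/mol barrier in electronic energy above the separated molecules at ωB97X-D/def2-SVP//B3LYP-D3(BJ)/def2-SVP in the gas phase. The fourth entry is an 11.8 kcal/mol barrier in electronic energy above the separated molecules at B3LYP-D3(BJ)/def2-TZVP//B3LYP-D3(BJ)/def2-SVP in the gas phase. The fifth is a 12.3 kcal/mol barrier in electronic energy above the separated molecules at M06-2X/def2-TZVP//B3LYP-D3(BJ)/def2-SVP in the gas phase.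

One question remains open: how much energy lies between the two sides of the step, the separated molecules and the ring? The calculation arrives at a reaction energy in electronic energy between the separate, relaxed molecules of the two sides at B3LYP-D3(BJ)/def2-SVP in the gas phase that comes to -61.9 kcal/mol. Next stands a reaction energy in electronic energy between the separate, relaxed molecules of the two sides at B3LYP/def2-SVP//B3LYP-D3(BJ)/def2-SVP in the gas phase that comes to -54.3 kcal/mol. Then comes a reaction energy in electronic energy between the separate, relaxed molecules of the two sides at ωB97X-D/def2-SVP//B3LYP-D3(BJ)/def2-SVP in the gas phase that comes to -68.5 kcal/mol. The fourth entry is a reaction energy in electronic energy between the separate, relaxed molecules of the two sides at B3LYP-D3(BJ)/def2-TZVP//B3LYP-D3(BJ)/def2-SVP in the gas phase that comes to -52.9 kcal/mol. The fifth is a reaction energy in electronic energy between the separate, relaxed molecules of the two sides at M06-2X/def2-TZVP//B3LYP-D3(BJ)/def2-SVP in the gas phase that comes to -58.6 kcal/mol.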